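`C[C@H:5]1[O:8][C@H:1]2CC[C@H:6]21`

Start with the drawing. The starting structure `C[C@H:5]1O[C@H:1]2CC[C@H]21` has a four-membered ring holding O8 fused to a four-membered carbon ring. O8 sits between C5 and C1. C5 carries a methyl group and one hydrogen, H5. C1 carries one hydrogen, H1, and is bonded to C6, which is in turn bonded to C5.

Three routes leave this one molecule. On path 3, C5-H5 breaks and C1-H1 breaks, while H5-H1 forms, giving `[H][H]` and `C[C-:5]1[O+]=[C:1]2CC[C@H]21`, drawn with a minus charge on C5 and a plus charge on the oxygen. On path 2, C1-C6 breaks and C5-O8 breaks, and what remains is the open chain `C/[CH:5]=[CH:6]\CC[CH:1]=[O:8]`. On path 1, C5-C6 breaks and O8-C1 breaks, which splits the molecule into `CC=O` and `C1=CCC1`.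

The forecaster reasoned that cutting the edge shared by both rings on path 2 would open both rings at once. It thought that the open-chain aldehyde with its internal alkene would be well supported, and it expected that this path would have the smallest barrier. For path 1 the forecaster argued that the carbon ring would survive as a cyclobutene with a smaller driving force, so it expected that barrier to come next. The loss of hydrogen on path 3 should, in the forecaster's view, demand by far the greatest energy, since it would separate charge while opening no ring.

A note on conventions: what follows is electronic energy at ωB97M-V/def2-TZVP on geometries from B3LYP-D3(BJ)/def2-SVP in the gas phase wherever nothing else is named, with each barrier counted from the minimum at the reactant end of the path. On the ranking, the blind forecast that the barriers would rise in the order path 2, path 1 and path 3 holds: in rising order of the barrier in electronic energy above the minimum at the reactant end of the path at ωB97M-V/def2-TZVP//B3LYP-D3(BJ)/def2-SVP in the gas phase: path 2, 52.5 kcal/mol; path 1, 63.8 kcal/mol; path 3, 94.0 kcal/mol.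

Now the saddle points, one at a time, keeping in mind that bond orders are Wiberg bond orders in the IAO basis, at B3LYP-D3(BJ)/def2-SVP. The optimised structure has H5-H1 at 0.91 Å and C5-H5 at 1.89 Å and C1-H1 at 1.58 Å at the transition state of path 3. In that structure H5-H1 has covered 62% of the way to its product bond order, and C1-H1 has covered 64% of the way to its product bond order. As for the sequence, at the transition state of path 3, C1-H1 and H5-H1 are about equally far along. On its position along the path, the transition state of path 3 is late.

Path 2 goes through a ring of four reacting atoms. There the calculation finds C1-C6 at 1.89 Å and C5-O8 at 2.02 Å at the transition state of path 2. In bond-order terms C1-C6 has covered 50% of the way to its product bond order, and C5-O8 has covered 69% of the way to its product bond order. Overall, the transition state of path 2 is central.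

Path 1 also goes through a ring of four reacting atoms. Its saddle point shows C5-C6 at 1.86 Å and O8-C1 at 2.15 Å at the transition state of path 1. Here C5-C6 has covered 46% of the way to its product bond order, while O8-C1 has covered 64% of the way to its product bond order. In position, the transition state of path 1 is central.

What lies at the far end of each route? For the products, in rising order of the reaction energy in electronic energy between the minima at the two ends of the path at ωB97M-V/def2-TZVP//B3LYP-D3(BJ)/def2-SVP in the gas phase: path 2, -17.1 kcal/mol; path 1, 8.7 kcal/mol; path 3, 85.2 kcal/mol.

That leaves the two ring-opening routes to set side by side. In the computed numbers, the barrier in electronic energy above the minimum at the reactant end of the path at ωB97M-V/def2-TZVP//B3LYP-D3(BJ)/def2-SVP in the gas phase of path 2 lies 11.3 kcal/mol below that of path 1. On that comparison, path 2 is favoured over path 1, of the paths computed.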